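Start with what you can read off the two partners. `CC[C:8](C)=[N+:7]=[N-:5]` is a diazo compound: C8 carries a methyl group and an ethyl group, it is doubly bonded to N7, and N7 is doubly bonded to the terminal nitrogen N5. As drawn, N7 bears a formal positive charge and N5 a formal negative one. The other partner is `NC(=O)[CH:3]=[CH2:4]`. There C3 carries the primary amide group and one hydrogen, and C4 is the methylene end of the carbon-carbon double bond.

What do these two make? The product is `CC[C@@:8]1(C)[N:7]=[N:5][C@H:3](C(N)=O)[CH2:4]1`, a five-membered ring that runs C8, N7, N5, C3, C4 and back to C8. Which atom has bonded to which? Read round the ring: C8 now holds C4, and N5 now holds C3. So the carbon with the methyl and ethyl groups is joined to the methylene carbon, and the carbon with the amide group is joined to nitrogen.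

How many bonds form? Two: C8-C4 and N5-C3, and no bond breaks. C8-N7 drops to a single bond, and C4-C3 drops to a single bond. Between N7 and N5 the drawing shows a double bond on both sides, and the formal charges of the diazo group are gone from the product. What about the rest? The amide group, the methyl group and the ethyl group stay whole, and C8 and C3 are stereocentres in the product as drawn. At the transition state the five reacting atoms form a ring, and the amide carbonyl group is s-cis to the reacting C4-C3 double bond.

So how high is the barrier to that transition state? No structure was relaxed in a solvent: each number there rests on single points at the gas-phase geometries and is set against the gas phase; energies are electronic, at B3LYP-D3(BJ)/def2-SVP, the barrier counted from the complex of the two partners; 0.5 kcal/mol or less counts as about the same. For this step the calculation gives a barrier of 8.7 kcal/mol in the gas phase. The conductor-like model lowers the barrier by 0.7 kcal/mol in acetonitrile and lowers it by 0.3 kcal/mol in toluene: the second counts as about the same as in the gas phase. SMD lowers the barrier by 0.4 kcal/mol in acetonitrile and leaves it unchanged to the tenth of a kcal/mol in toluene: both count as about the same as in the gas phase. For each solvent the two continuum models, the conductor-like one and SMD, give barriers within 0.5 kcal/mol of each other. Charges are IAO charges. The labelled atoms are the two alkene carbons C3 and C4, the diazo carbon C8 and the two nitrogens N5 and N7, and at them C8-C4 and N5-C3 form and C8-N7 and C4-C3 drop to single bonds, with N7-N5 drawn double on both sides. Signs aside, the labelled atoms bear 0.13 e less charge at the transition state than at the reactant end of the path. In every 100 steps computed alike whose labelled atoms bear over 0.10 e less charge, signs aside, at the transition state, acetonitrile in the conductor-like model lowers the barrier in 31, raises it in 34 and leaves it about the same in 35: this step belongs to the 31 with the lower barrier; in SMD acetonitrile leaves this step's barrier about the same.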